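`COC(=O)[C:4](/[CH:5]=[N:8]/Cc1ccccc1)=[N+:1]=[N-:3]`

The bonds to settle in this step are N8-N3, C5-C4, N8-C5 and N1-N3, all within one molecule: `COC(=O)[C:4](/[CH:5]=[N:8]/Cc1ccccc1)=[N+:1]=[N-:3]>>COC(=O)[c:4]1[cH:5][n:8](Cc2ccccc2)[n:3][n:1]1`. The step drawn here, read from left to right, is a ring closure of an alpha-diazoimine to a 1,2,3-triazole.

Take the left side atom by atom. The starting material, `COC(=O)[C:4](/[CH:5]=[N:8]/Cc1ccccc1)=[N+:1]=[N-:3]`, is an open chain with two nitrogen-bearing units on neighbouring carbons. C4 carries the diazo unit: N1 is bonded to C4 by a double bond, and N3 is bonded to N1 by a double bond as drawn, with a formal plus charge on N1 and a formal minus charge on N3. N3 is the terminal atom of that unit and has no other neighbour. C4 also carries a methyl ester group, attached through its carbonyl carbon. C5 is the carbon next to C4; it bears one hydrogen and a double bond to N8, the imine nitrogen. N8 carries a benzyl group, joined through its methylene carbon.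

The right side, `COC(=O)[c:4]1[cH:5][n:8](Cc2ccccc2)[n:3][n:1]1`, has a five-membered ring made of C4, C5, N8, N3 and N1, and both formal charges are gone. Nothing enters and nothing leaves: the two structures are isomers. One new bond has to be made, N8-N3, and it closes the ring between the terminal nitrogen of the diazo unit and the imine nitrogen. No bond breaks outright. C5-C4, a single bond on the left, and N8-C5, a double bond on the left, both end as bonds of the ring. N1-N3 stays between the same two atoms and ends as a ring bond as well.

The groups stay where they were. The ester group remains on C4, now a ring carbon next to N1. The hydrogen remains on C5, and the benzyl group remains on N8, now a ring nitrogen. N1 and N3 carry no substituent. The new bond N8-N3 therefore joins a nitrogen bearing a benzyl group to a nitrogen bearing nothing.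

Counted from the minimum at the reactant end of the path, the energies are electronic, at B3LYP-D3(BJ)/def2-SVP in the gas phase; how far a bond has come is measured by the share made of its change in Wiberg bond order from end to end of the path. 6.9 kcal/mol up to the saddle point, -18.5 kcal/mol from end to end of the path. At the saddle point N8-N3 measures 2.27 Å (bond order 0.31). At the saddle point the forming bond has come 22% of its way; its class, 54 steps computed alike, has a median of 20%, with eight of ten from 16% to 23%: this step lies at the upper edge of that span, within a point of its end. These steps split at their median reaction energy, -22.4 kcal/mol: the more downhill half has its saddle points at a median of 19%, the other half at 21%: in this class the bonds have come less far at the saddle points of the more downhill steps; this step is of the less downhill half. Three classes, computed alike and ordered by their median reaction energies, each with that median and, behind it, the median of how far the bonds have come at its saddle points: a 1,3-dipolar cycloaddition of a nitrile ylide to an alkyne, 46 steps: -91.5 kcal/mol, 16%; this step's class, 54 steps: -22.4 kcal/mol, 20%; a four-electron ring opening of a 1-azetine, 284 steps: -6.2 kcal/mol, 46%. Within 4 points of the median of this step's class: there lie eight of ten or more of its steps, and so much a next step of the class has to allow for; less far the more downhill that next step is.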